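`Fc1cccc([C@:1]23O[C@H:5]([CH:7]=[CH:2]2)[C:6](C(F)(F)F)=[C:4]3C(F)(F)F)c1>>Fc1cccc(-[c:1]2o[cH:5][cH:7][cH:2]2)c1.FC(F)(F)[C:6]#[C:4]C(F)(F)F`

`FC(F)(F)[C:6]1=[C:4](C(F)(F)F)[C@:1]2(c3ccccc3Cl)O[C@H:5]1[CH:7]=[CH:2]2>>FC(F)(F)[C:6]#[C:4]C(F)(F)F.Clc1ccccc1-[c:1]1o[cH:5][cH:7][cH:2]1`

As drawn, from left to right, either reaction is a retro-Diels-Alder loss of an alkyne from a 7-oxanorbornadiene to a furan.

The single change between the two structures is the aryl ring on C1. The 3-fluorophenyl member carries a fluorine two ring bonds from the ring carbon attached to C1, and the 2-chlorophenyl member carries a chlorine on the ring carbon next to that attachment carbon. The rest of the reactant is drawn alike in both. C1 and C5 are the bridgeheads of a bicycle, and three bridges join them: an oxygen atom, the doubly bonded pair C2 and C7, and the doubly bonded pair C4 and C6, with a trifluoromethyl group on each of C4 and C6. C5 bears a hydrogen.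

In both reactions, C1-C4 breaks and C5-C6 breaks. As drawn, no bond forms between atoms that were unbonded in the reactant. C6-C4 rises to a triple bond. C2-C7 drops to a single bond. C1-C2 and C7-C5 each rise to a double bond.

The aryl ring stands directly on C1, an atom that loses a bond, and each halogen lies further off, on that ring. The bridging oxygen, C1, C2, C7 and C5 make up the furan ring of one product, which keeps the aryl ring on C1. The other product, the same in both reactions, is the alkyne of C4 and C6, with its two trifluoromethyl groups.

The numbers compared are electronic energies at B3LYP-D3(BJ)/def2-SVP; at 1.0 kcal/mol or less a gap counts as too close to call; for either member a barrier is the height above the reactant at its lowest located minimum; each structure is the one optimised in the gas phase, with the solvent model added by a single-point calculation.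

In the gas phase the barrier is 28.6 kcal/mol for the 3-fluorophenyl member and 30.8 kcal/mol for the 2-chlorophenyl member: the 3-fluorophenyl member has the lower barrier, by 2.2 kcal/mol.

The 3-fluorophenyl member comes to a barrier of 28.6 kcal/mol in a conductor-like polarizable continuum model of acetonitrile, the 2-chlorophenyl member to one of 29.8 kcal/mol; the gap is 1.2 kcal/mol, and the lower barrier is the 3-fluorophenyl member's.

The 3-fluorophenyl member's barrier moves by 0.0 kcal/mol from the gas phase to the conductor-like model of acetonitrile, the 2-chlorophenyl member's by -1.0 kcal/mol; with its sign, as the 2-chlorophenyl member's barrier less the 3-fluorophenyl member's, the gap reads +2.2 kcal/mol and then +1.2 kcal/mol: a move of 1.0 kcal/mol.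

Across 202 counted pairs of 157 reactions in this class, the same change of medium moves a barrier by 0.2 kcal/mol in the median and a pair's gap by 0.3 kcal/mol, sizes without sign; eight of ten gaps move by 0.5 kcal/mol or less; where the gap is called in the gas phase, in 95 pairs, the order holds in the conductor-like model of acetonitrile in 90, turns in none and is too close to call in 5; the count takes in this pair too.

If a further pair of this class is in question, carry the gap over from the gas phase to the conductor-like model of acetonitrile unchanged and allow 0.5 kcal/mol, which covers eight cases of ten; a single barrier moves no further here than a gap: 0.2 kcal/mol in the median against 0.3 kcal/mol; how true the continuum model is lies outside these numbers.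

Here the gap moves by 1.0 kcal/mol, which is beyond the allowance of 0.5 kcal/mol; the order of the two holds, with the 3-fluorophenyl member the lower in the gas phase as in the conductor-like model of acetonitrile.

How often such an estimate holds was counted on some computed cases of the class; for further cases it may hold less often.

The gas-phase barriers are better taken from ωB97M-V/def2-TZVP, which on the same geometries gives 35.7 kcal/mol for the 3-fluorophenyl member and 37.3 kcal/mol for the 2-chlorophenyl member.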